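Bonds to make and break come straight off the atom labels in `CC(C)C[C:3]#[N+:7][N-:8][CH:2]=[CH2:5]>>CC(C)C[C:3]1=[N:7][N:8]=[CH:2][CH2:5]1`. As drawn, from left to right, this step is a 1,5-electrocyclisation of an N-vinyl nitrile imine.

C3-C5 is the one bond that forms, and it joins two atoms with no direct link in the reactant. C3-N7 drops from a triple to a double bond. C2-C5 drops to a single bond. N8-C2 rises to a double bond. Nothing on this list breaks outright, and reactant and product are isomers, with no atom gained or lost and no hydrogen moved.

Now the reactant, `[CH2:5]=[CH:2][N-:8][N+:7]#[C:3]CC(C)C`, read along its chain. It is an open chain of five reacting atoms in the order C3, N7, N8, C2, C5, and the two ends of that chain, C3 and C5, are the atoms that join. C3 carries the isobutyl group through that group's methylene carbon, and none of the isobutyl bonds is on the list of changes. N7 carries the formal positive charge and bears no hydrogen. N8 carries the formal negative charge and bears no hydrogen either. C2 has one hydrogen, and C5 is a terminal methylene carbon with two.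

The product, `CC(C)C[C:3]1=[N:7][N:8]=[CH:2][CH2:5]1`, is neutral at every atom and holds a new five-membered ring with the two nitrogens adjacent in it. C3 now bears the isobutyl group, the double bond to N7 and the new bond to C5. C2 keeps its hydrogen and now has its double bond to N8. C5 is now a ring methylene carbon between C2 and C3, still with its two hydrogens.

Barriers from the reactant at its lowest located minimum, in electronic energy, in the gas phase, on geometries optimised at B3LYP-D3(BJ)/def2-SVP. Between B3LYP/def2-SVP and B3LYP-D3(BJ)/def2-SVP this step's barrier moves by -1.4 kcal/mol: from 19.8 kcal/mol to 18.4 kcal/mol. Its class, 99 steps computed alike, has a median of -1.5 kcal/mol for that change, with eight of ten from -2.0 kcal/mol to -0.7 kcal/mol: this step lies inside that span. For a next step of this class computed alike: add the class's median to the barrier at B3LYP/def2-SVP and allow for 0.8 kcal/mol: in eight of ten or more of these steps the sum lay that near the barrier at B3LYP-D3(BJ)/def2-SVP. For this step too the sum came within the allowance: 18.3 kcal/mol, 0.1 kcal/mol from its barrier at B3LYP-D3(BJ)/def2-SVP; taken as it is, the barrier at B3LYP/def2-SVP misses that at B3LYP-D3(BJ)/def2-SVP by 1.4 kcal/mol; this step is one of the 99 steps counted.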